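Question: by what path does the reaction `C=[CH:1][CH:3](N)[OH:11].[CH3:4][C:5]#[N:2]>>N[CH:3]=[O:11].[NH:2]=[C:5]=[CH2:4].C=[CH2:1]` run, and how high is its barrier?

On the left, C3 of `C=[CH:1][CH:3](N)[OH:11]` carries an amino group and the hydroxyl group O11-H11, and it is bonded to C1, the inner carbon of a vinyl group. In `[CH3:4][C:5]#[N:2]`, the methyl carbon C4 bears H4 and is bonded to C5, the carbon of the cyano group, whose nitrogen is N2. Two molecules go in and three come out. C3 keeps its amino group and stays bonded to O11 in `N[CH:3]=[O:11]`. C1 stays with its methylene partner and takes up H4 in `C=[CH2:1]`. C4, C5 and N2 remain one chain, with the former H11 now on N2, in `[CH2:4]=[C:5]=[NH:2]`. The hydroxyl hydrogen H11 thus ends on the nitrogen N2, and the methyl hydrogen H4 ends on the vinyl carbon C1.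

Read across the arrow, three bonds break: C4-H4, O11-H11 and C3-C1. Two bonds form: H4-C1 and H11-N2. C3-O11 rises to a double bond, and C4-C5 rises to a double bond. C5-N2 is drawn triple on the left and double on the right. The reacting atoms form a ring of eight atoms at the transition state: C1, H4, C4, C5, N2, H11, O11 and C3.

Three things are open. Where on the path does the transition state lie, and how high does it stand? Do the bonds change in one stage or in several? If there is a sequence among them, which bonds change first?

For the energies below, barriers are counted from the complex of the two partners; unless something else is named they are given in electronic energy, in the gas phase, at B3LYP-D3(BJ)/def2-SVP. Bond orders are Wiberg bond orders in the IAO basis. Two hydrogens in transit and one carbon-carbon bond are what to look at along the path: H4 between C4 and C1, H11 between O11 and N2, and C3-C1 itself. 1% into the stretch of the path in which the bonds change, the electronic energy at B3LYP-D3(BJ)/def2-SVP in the gas phase stands at 14.6 kcal/mol above the complex of the two partners; H4-C1 is 2.00 Å long (bond order 0.04), H11-N2 is 1.86 Å long (0.06), C4-H4 is 1.10 Å long (0.88), O11-H11 is 0.97 Å long (0.79), C3-C1 is 1.58 Å long (0.95).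

Where, then, is the top of the climb? The transition state lies at 62% of the stretch of the path in which the bonds change, and judged by how far the bond changes have come, the transition state is central. The calculation finds a barrier in electronic energy above the complex of the two partners at B3LYP-D3(BJ)/def2-SVP in the gas phase that comes to 63.9 kcal/mol. Beside it stands a barrier in electronic energy above the complex of the two partners at ωB97M-V/def2-TZVP//B3LYP-D3(BJ)/def2-SVP in the gas phase that comes to 77.1 kcal/mol.

How do the bonds compare at this saddle point? C3-C1 is further along than O11-H11 at the transition state, and C4-H4 is further along than O11-H11 at the transition state. At the transition state, H4-C1 is further along than H11-N2.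

And over the whole stretch, do they move in one go or in sequence? Along the path the bonds change in one stage. Which of the two hydrogen transfers comes first? Along the path O11-H11 lags behind C4-H4, and along the path H4-C1 changes before H11-N2. C4-H4 reaches half of its change at 58% of the stretch of the path in which the bonds change, and O11-H11 reaches half of its change at 79% of that stretch. And the carbon-carbon bond that breaks? Along the path C3-C1 changes before H11-N2.

Past the saddle point, the atom to look at is H11, between O11 and N2, and beside it the pair C3 and C1, whose bond is the one that joined the two parts of `C=[CH:1][CH:3](N)[OH:11]`. 76% into the stretch of the path in which the bonds change, the electronic energy at B3LYP-D3(BJ)/def2-SVP in the gas phase stands at 59.1 kcal/mol above the complex of the two partners; H4-C1 is 1.14 Å long (bond order 0.78), H11-N2 is 1.48 Å long (0.31), C4-H4 is 1.79 Å long (0.14), O11-H11 is 1.13 Å long (0.52), C3-C1 is 2.28 Å long (0.15). The point at 76% of that stretch is not the path's end: its energy stands 44.2 kcal/mol above the minimum at the product end of the path. The whole step carries a reaction energy in electronic energy between the minima at the two ends of the path at B3LYP-D3(BJ)/def2-SVP in the gas phase that comes to 14.9 kcal/mol.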